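`COC[C:9](=[CH2:8])[CH2:5][N+:2](C)(C)[O-:3]>>COC[C:9]([CH2:8][O:3][N:2](C)C)=[CH2:5]`

`CCC(=O)[C:9](=[CH2:8])[CH2:5][N+:2](C)(C)[O-:3]>>CCC(=O)[C:9]([CH2:8][O:3][N:2](C)C)=[CH2:5]`

As drawn, from left to right, either reaction is a [2,3]-Meisenheimer rearrangement of an allylic amine oxide.

The single change between the two structures is the group on C9: a methoxymethyl group in the methoxymethyl member, a propanoyl group in the propanoyl member. The methoxymethyl group joins C9 through a methylene carbon whose oxygen bears a methyl group; the propanoyl group joins C9 through a ketone carbonyl carbon that bears an ethyl chain. Each reactant is an amine oxide: nitrogen N2 bears two methyl groups, the oxygen O3 and the methylene C5, with the formal positive charge on N2 and the formal negative charge on O3. C5 is bonded to C9, and C9 is joined by a double bond to the terminal methylene C8. In both reactions C8-O3 forms and C5-N2 breaks. C8-C9 drops to a single bond, and C9-C5 rises to a double bond. The varied group's attachment point, C9, keeps the same three neighbours throughout and stands next to C8, where the new bond forms, and to C5, where a bond breaks. Each product is an uncharged molecule in which C5 is the terminal methylene, C8 is bonded to O3, and O3 is bonded to the dimethylamino nitrogen N2.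

Which barrier is the lower is said only for gaps over 1.0 kcal/mol; the two barriers have the same kind of zero: the reactant at its lowest located minimum; no structure is optimised anew for either level: the geometries are those of B3LYP-D3(BJ)/def2-SVP; the kind of energy and the medium stay the same throughout: electronic energy, in the gas phase.

At B3LYP/def2-SVP the barrier is 15.7 kcal/mol for the methoxymethyl member and 11.1 kcal/mol for the propanoyl member; the propanoyl member's is the lower by 4.6 kcal/mol.

At B3LYP-D3(BJ)/def2-SVP the calculation gives 14.7 kcal/mol for the methoxymethyl member and 10.0 kcal/mol for the propanoyl member: the two lie 4.7 kcal/mol apart, and the propanoyl member has the lower barrier.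

From B3LYP/def2-SVP to B3LYP-D3(BJ)/def2-SVP the methoxymethyl member's barrier moves by -1.0 kcal/mol and the propanoyl member's by -1.1 kcal/mol; taken as the propanoyl member's barrier less the methoxymethyl member's, the gap is -4.6 kcal/mol at B3LYP/def2-SVP and -4.7 kcal/mol at B3LYP-D3(BJ)/def2-SVP, a move of 0.1 kcal/mol.

Across 196 counted pairs of 103 reactions in this class, a barrier's move has a median size of 0.6 kcal/mol, a gap's move one of 0.4 kcal/mol, and eight of ten gaps move by no more than 0.7 kcal/mol; taken over the 123 pairs whose gap is called at B3LYP/def2-SVP: the same order at B3LYP-D3(BJ)/def2-SVP in 101, the other order in none, too close to call in 22; this pair is among those counted.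

Where a further pair of the class comes in, the gap at B3LYP-D3(BJ)/def2-SVP is usually found within 0.7 kcal/mol of the gap at B3LYP/def2-SVP; against a gap's 0.4 kcal/mol, a barrier's own median move is 0.6 kcal/mol: more, but not twice as much; these numbers are on the change of level alone, not on how true either level is.

Worked on this pair: a move of 0.1 kcal/mol, within the allowance of 0.7 kcal/mol; the order of the two holds, with the propanoyl member the lower at B3LYP/def2-SVP as at B3LYP-D3(BJ)/def2-SVP.

How often such an estimate holds was counted on some computed cases of the class; for further cases it may hold less often.

On the same geometries the more reliable ωB97M-V/def2-TZVP gives barriers of 25.3 kcal/mol for the methoxymethyl member and 17.3 kcal/mol for the propanoyl member.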